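`COC(=O)C[N+:5]([B-:2](F)(F)[CH2:3][CH:9]=[CH2:7])=[CH2:6]>>COC(=O)C[N:5]([B:2](F)F)[CH2:6][CH2:7][CH:9]=[CH2:3]`

`CC(C)(C)[N+:5]([B-:2](F)(F)[CH2:3][CH:9]=[CH2:7])=[CH2:6]>>CC(C)(C)[N:5]([B:2](F)F)[CH2:6][CH2:7][CH:9]=[CH2:3]`

Taken from left to right as drawn, each of the two reactions is a transfer of the allyl group from boron to the imine carbon within the adduct of an allylborane with an imine, over a ring of six, giving an aminoborane.

Both reactions share one core. On the left-hand side of each stands one molecule: N5 is double-bonded to the methylene carbon C6 and bonded to B2, and B2 carries two fluorines and the allyl chain C3, C9, C7, whose double bond lies between C9 and C7. N5 bears a formal plus charge and B2 a formal minus charge. On the right-hand side stands one uncharged, open-chain molecule: an aminoborane in which N5 carries B2 and a chain of four carbons, C6, C7, C9, C3. That molecule has a new bond, C7-C6, and C3-B2 is gone. C7-C9 drops to a single bond, C9-C3 rises to a double bond, and N5-C6 drops to a single bond. The one group that is changed stands on N5, on both sides of each reaction. In the (methoxycarbonyl)methyl member, a methylene carbon joins N5 to the ester group, which lies further off. In the tert-butyl member, the central carbon of the tert-butyl group is bonded to N5. In both, the group sits directly on an atom whose bonds change.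

Two reaction energies within 1.0 kcal/mol of each other are too close to call; otherwise the more negative one is named as the lower; either member's reaction energy is a difference between the reactant and the product, each at its lowest located minimum: right-hand side less left-hand side; at neither level is a structure relaxed again: reactants and products stand as optimised at B3LYP-D3(BJ)/def2-SVP; the four reaction energies are electronic energies, computed for the gas phase.

The (methoxycarbonyl)methyl member has a reaction energy of -26.0 kcal/mol at B3LYP/def2-SVP, the tert-butyl member one of -23.3 kcal/mol; the difference comes to 2.7 kcal/mol, and the lower value belongs to the (methoxycarbonyl)methyl member.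

At B3LYP-D3(BJ)/def2-SVP the (methoxycarbonyl)methyl member shows a reaction energy of -26.1 kcal/mol, the tert-butyl member one of -21.7 kcal/mol; the difference comes to 4.4 kcal/mol, and the lower value belongs to the (methoxycarbonyl)methyl member.

On paper, the tert-butyl member's reaction forwards and the (methoxycarbonyl)methyl member's backwards add up to an exchange, whose energy is the tert-butyl member's reaction energy less the (methoxycarbonyl)methyl member's.

From B3LYP/def2-SVP to B3LYP-D3(BJ)/def2-SVP, -0.1 kcal/mol is the shift of the (methoxycarbonyl)methyl member's reaction energy and +1.6 kcal/mol that of the tert-butyl member's; the difference was +2.7 kcal/mol and becomes +4.4 kcal/mol: a change of 1.7 kcal/mol.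

The count for this class covers 182 pairs built from 134 reactions: 0.6 kcal/mol is the median size of a difference's change, 0.6 kcal/mol that of a reaction energy's shift; in eight pairs out of ten the change is 1.5 kcal/mol or less; of 123 pairs with a lower member at B3LYP/def2-SVP, that member is still the lower at B3LYP-D3(BJ)/def2-SVP in 85, the other one in 3, and the call is too close in 35; this pair is one of the pairs counted for the class.

If a further pair from the class is to be judged, take the difference at B3LYP-D3(BJ)/def2-SVP to be its value at B3LYP/def2-SVP: within 1.5 kcal/mol of that value eight times out of ten; in 85 of the 123 ranked pairs the lower member stays the same; here the difference is no steadier than a single reaction energy, whose median shift is 0.6 kcal/mol against 0.6 kcal/mol; the accuracy of either level is not what these counts test.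

The rule, applied to this pair, misses by 1.7 kcal/mol, outside the 1.5 kcal/mol allowed; and the (methoxycarbonyl)methyl member keeps the lower reaction energy from B3LYP/def2-SVP to B3LYP-D3(BJ)/def2-SVP.

How often such an estimate holds was counted on some computed cases of the class; for further cases it may hold less often.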